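Both lactones, `CO[C:6]1=[C:2](c2ncco2)[CH2:5][O:3][C:8](=O)[CH2:7]1` and `CCC[C:2]1=[C:6](OC)[CH2:7][C:8](=O)[O:3][CH2:5]1`, carry a methoxy group on C6 and a double bond between C6 and C2, in a six-membered ring that holds the ester link O3-C8. The group on C2 is what differs: oxazol-2-yl in one member, propyl in the other. C2 is itself a reacting atom. In the reaction C7-C8 breaks and C5-O3 breaks, and O3-C8 rises to a double bond as carbon dioxide leaves. C7-C6 and C2-C5 rise to double bonds, and C6-C2 drops to a single bond. The diene `C=C(OC)C(=C)c1ncco1` remains from the oxazol-2-yl member and `C=C(CCC)C(=C)OC` from the propyl member.

The forecaster reasoned that a propyl chain would delocalize nothing. It reasoned that the oxazol-2-yl ring would conjugate with the neighbouring double bond and accept electron density. The methoxy-bearing C6 was thought to push density toward C2 at the transition state. The forecaster argued that an acceptor on C2 should stabilize that transition state through a push-pull arrangement across C6 and C2. It expected the oxazol-2-yl member to have the lower barrier, and it guessed the size of the gap as well.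

For the energies that speak to this, barriers are counted from the reactant at its lowest located minimum; unless something else is named they are given in electronic energy, in the gas phase, at ωB97M-V/def2-TZVP//B3LYP-D3(BJ)/def2-SVP. The blind forecast that the oxazol-2-yl member would have the lower barrier does not hold: the barrier in electronic energy above the reactant at its lowest located minimum at ωB97M-V/def2-TZVP//B3LYP-D3(BJ)/def2-SVP in the gas phase for the propyl member, 33.6 kcal/mol, is lower than that for the oxazol-2-yl member, 37.0 kcal/mol. Now the size of the gap: the blind forecast of 3.0 kcal/mol for the gap by which the oxazol-2-yl member would lie below the other, both barriers taken in electronic energy above the reactant at its lowest located minimum at ωB97M-V/def2-TZVP//B3LYP-D3(BJ)/def2-SVP in the gas phase, came out 6.4 kcal/mol too large. In the calculation, the barrier in electronic energy above the reactant at its lowest located minimum at ωB97M-V/def2-TZVP//B3LYP-D3(BJ)/def2-SVP in the gas phase of the oxazol-2-yl member lies 3.4 kcal/mol above that of the propyl member.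

The transition states come next, and by bond order is meant the Wiberg bond order in the IAO basis, at B3LYP-D3(BJ)/def2-SVP. C5, one end of the breaking bond C5-O3, is bonded to C2. C7, one end of the breaking bond C7-C8, is bonded to C6. At the transition state of the oxazol-2-yl member, C7-C8 is less advanced than C5-O3, and at the transition state of the propyl member, C7-C8 is less advanced than C5-O3. Set side by side, the two members are about the same in the mean share of their change in bond order that the two breaking bonds have made, the share of its change in bond order that C7-C8 has made and the share of its change in bond order that C5-O3 has made, all at the transition state. The evenness of the bond changes appears as a synchronicity of 0.55 at the transition state of the oxazol-2-yl member and a synchronicity of 0.50 at the transition state of the propyl member. On the path, the transition state is central in both members. At the end of the step, with carbon dioxide gone, the reaction energy in electronic energy between the separate, relaxed molecules of the two sides at ωB97M-V/def2-TZVP//B3LYP-D3(BJ)/def2-SVP in the gas phase for the propyl member, -0.8 kcal/mol, is lower than that for the oxazol-2-yl member, 0.9 kcal/mol. Finally, the barrier in electronic energy above the reactant at its lowest located minimum at B3LYP-D3(BJ)/def2-SVP in the gas phase for the propyl member, 29.4 kcal/mol, is lower than that for the oxazol-2-yl member, 33.4 kcal/mol.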